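The bonds to make and break are read off the drawn reaction, `C[B:6](C)[CH2:8][C:5](c1c(F)c(F)c(F)c(F)c1F)=[O:3]>>C[B:6](C)[O:3][C:5](c1c(F)c(F)c(F)c(F)c1F)=[CH2:8]`: B6-O3 forms and B6-C8 breaks. The step drawn here, read from left to right, is a 1,3-shift of boron from carbon to oxygen in an alpha-boryl ketone.

On the left, B6 has three carbon neighbours: the carbons of its two methyl groups and the methylene carbon C8. C8 is joined to C5, the carbonyl carbon, and O3 is the carbonyl oxygen on C5. C5 also bears a benzene ring with five fluorine atoms. On the right, B6 keeps its two methyl groups and has O3 as its third neighbour, and C8 has become a methylene end. C5 is the atom that links C8 and O3, so boron has to pass from one end of that chain to the other. The drawing also asks for a change in the chain itself: C8-C5 rises to a double bond and C5-O3 drops to a single bond. The fluorinated ring and the methyl groups are drawn alike on both sides.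

Energies come in from here on, and they need a convention: the level is B3LYP-D3(BJ)/def2-SVP in the gas phase and the energies are given in electronic energy, unless something else is named; a barrier is counted from the minimum at the reactant end of the path. For the bonds along the way, charges are IAO charges and bond orders are Wiberg bond orders in the IAO basis.

How far is B6 from O3, and how long is B6-C8, at the start of the stretch in which they change? At 2% of the stretch of the path in which the bonds change the electronic energy at B3LYP-D3(BJ)/def2-SVP in the gas phase is 4.5 kcal/mol above the minimum at the reactant end of the path, with B6-O3 at 2.38 Å (bond order 0.10), B6-C8 at 1.61 Å (0.92).

The next atoms to watch are B6, C8 and O3 at the saddle point. Where does the transition state lie? The transition state comes at 46% of the stretch of the path in which the bonds change. What kind of transition state does that make it? Judged by how far the bond changes have come, the transition state is central.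

How high does the energy stand for boron to pass from C8 to O3? The calculation finds a barrier in electronic energy above the minimum at the reactant end of the path at B3LYP-D3(BJ)/def2-SVP in the gas phase that comes to 11.2 kcal/mol. Beside it stands a barrier in electronic energy above the minimum at the reactant end of the path at ωB97M-V/def2-TZVP//B3LYP-D3(BJ)/def2-SVP in the gas phase that comes to 10.7 kcal/mol. Along the whole route, the path has a single stage.

How do B6-O3 and B6-C8 stand once the transition state lies behind them? At 76% of the stretch of the path in which the bonds change the electronic energy at B3LYP-D3(BJ)/def2-SVP in the gas phase is 4.1 kcal/mol below the minimum at the reactant end of the path, with B6-O3 at 1.41 Å (bond order 0.99), B6-C8 at 2.58 Å (0.05). At 76% of that stretch the path is not yet at its end: the energy there lies 15.0 kcal/mol above the minimum at the product end of the path. For the step as a whole, the calculation arrives at a reaction energy in electronic energy between the minima at the two ends of the path at B3LYP-D3(BJ)/def2-SVP in the gas phase that comes to -19.1 kcal/mol.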